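`F[C:2]1=[CH:4][C@H:6]2O[C@@H:3]1[CH:8]=[CH:9]2>>F[C:2]#[CH:4].o1[cH:6][cH:9][cH:8][cH:3]1`

`CC(C)O[C:2]1=[CH:4][C@H:6]2O[C@@H:3]1[CH:8]=[CH:9]2>>CC(C)O[C:2]#[CH:4].o1[cH:6][cH:9][cH:8][cH:3]1`

The pair shown is made of two reactions of a single class: each time, from left to right as drawn, a retro-Diels-Alder loss of an alkyne from a 7-oxanorbornadiene to a furan.

The fluoro member and the isopropoxy member share one ring framework and one set of bond changes. The left-hand side of each is a single molecule: a six-membered carbon ring of C2, C4, C6, C9, C8 and C3, in which an oxygen atom bridges C3 and C6, with double bonds at C2-C4 and C9-C8. The right-hand side of each is two molecules: furan, whose five-membered ring holds C3, C8, C9, C6 and the oxygen atom, and an alkyne made up of C2 and C4. On the right-hand side the bonds C6-C4 and C3-C2 are gone. There C6-C9 and C8-C3, single bonds on the left-hand side, are double bonds, C2-C4 is a triple bond, and C9-C8 is a single bond. The one group that is changed is the substituent on C2: a fluorine atom in the fluoro member, and in the isopropoxy member an isopropyl group attached through an oxygen atom. On the left-hand side it stands on a ring atom at one end of the broken bond C3-C2. On the right-hand side it stands on the same atom, now an end of the alkyne, and the furan is the same molecule in both members.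

The four reaction energies are electronic energies, computed at B3LYP-D3(BJ)/def2-SVP; in the solvent model no structure is relaxed again: reactants and products stand as optimised in the gas phase; a difference of 1.0 kcal/mol or less is too close to call; above that, the lower reaction energy is the more negative or less positive one; either member's reaction energy is a difference between the separate, relaxed molecules of the two sides: right-hand side less left-hand side.

In the gas phase, 23.4 kcal/mol is computed as the reaction energy of the fluoro member, 19.1 kcal/mol as that of the isopropoxy member; the two differ by 4.3 kcal/mol, with the isopropoxy member the lower.

Taken in a conductor-like polarizable continuum model of acetonitrile, the reaction energy is 23.9 kcal/mol in the fluoro member's case and 18.3 kcal/mol in the isopropoxy member's, so that the isopropoxy member lies 5.6 kcal/mol lower.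

The difference, the isopropoxy member's reaction energy less the fluoro member's, is itself a reaction energy: that of a formal exchange, the isopropoxy member's reaction run forwards and the fluoro member's run backwards.

From the gas phase to the conductor-like model of acetonitrile, +0.5 kcal/mol is the shift of the fluoro member's reaction energy and -0.8 kcal/mol that of the isopropoxy member's; the difference was -4.3 kcal/mol and becomes -5.6 kcal/mol: a change of 1.3 kcal/mol.

For this class the count runs over 202 pairs, which draw on 157 reactions: by size, reaction energies shift by 1.0 kcal/mol in the median and differences change by 0.4 kcal/mol; eight in ten differences change by no more than 0.8 kcal/mol; for the 108 pairs that can be ranked in the gas phase, the ranking in the conductor-like model of acetonitrile is the same in 99, reversed in none and too close to call in 9; this pair was itself counted for the class.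

Given a further pair from this class, estimate the difference in the conductor-like model of acetonitrile by the one in the gas phase; eight times out of ten the two lie within 0.8 kcal/mol; of the 108 ranked pairs the ranking survives in 99; single reaction energies are shifted at least twice as much, 1.0 kcal/mol against 0.4 kcal/mol in the median; what is measured is the change of medium, not the error of the continuum model.

This pair: a change of 1.3 kcal/mol in the difference, outside the 0.8 kcal/mol that covers eight pairs in ten; the isopropoxy member stays the lower member, in the gas phase and in the conductor-like model of acetonitrile.

How often such an estimate holds was counted on some computed cases of the class; for further cases it may hold less often.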